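`Fc1ccccc1[C:9]1=[CH:7][C@H:3]2O[C@@H:2]1[CH:4]=[CH:1]2`

We have two bonds that have to break, C3-C7 and C2-C9, and here is the whole reaction on the board: `Fc1ccccc1[C:9]1=[CH:7][C@H:3]2O[C@@H:2]1[CH:4]=[CH:1]2>>Fc1ccccc1[C:9]#[CH:7].o1[cH:3][cH:1][cH:4][cH:2]1`.

The step drawn here, read from left to right, is a retro-Diels-Alder loss of an alkyne from a 7-oxanorbornadiene to a furan.

Let us read the left side slowly and name every neighbour. C9 carries the fluorophenyl group, and the fluorine stands on the ring carbon next to the one bonded to C9. C9 is doubly bonded to C7, which carries one hydrogen. C2 and C3 are the two bridgehead carbons. C2 is bonded to C9, C4 and the oxygen, and C3 is bonded to C7, C1 and the oxygen. C1 and C4 share the second double bond of the bicycle. The six carbons C2, C9, C7, C3, C1 and C4 make one ring, and the oxygen spans that ring between C2 and C3.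

Now the right side. C9 and C7 leave together as the alkyne, and C9-C7 becomes a triple bond. The oxygen stays with C2, C3, C1 and C4 in the five-membered ring of furan. In that ring C3-C1 rises to a double bond, C4-C2 rises to a double bond, and C1-C4 drops to a single bond. We can check the ledger on the board: no pair of atoms that stand apart on the left is joined on the right.

Before we walk the path, we fix our terms. Barriers are counted from the minimum at the reactant end of the path; unless something else is named they are given in electronic energy, in the gas phase, at B3LYP-D3(BJ)/def2-SVP. Bond orders are Wiberg bond orders in the IAO basis and charges are IAO charges.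

We put our eye on the two breaking bonds, C3-C7 and C2-C9: at 1% of the stretch of the path in which the bonds change the electronic energy at B3LYP-D3(BJ)/def2-SVP in the gas phase is 8.5 kcal/mol above the minimum at the reactant end of the path, with C3-C7 at 1.58 Å (bond order 0.94), C2-C9 at 1.69 Å (0.87).

How high is the pass that separates the bicycle from its two fragments? The climb comes out as a 35.3 kcal/mol barrier in electronic energy above the minimum at the reactant end of the path at B3LYP-D3(BJ)/def2-SVP in the gas phase. Beside it stands a 41.6 kcal/mol barrier in electronic energy above the minimum at the reactant end of the path at ωB97M-V/def2-TZVP//B3LYP-D3(BJ)/def2-SVP in the gas phase.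

Where does the transition state lie? The transition state lies at 53% of the stretch of the path in which the bonds change. Judged by how far the bond changes have come, the transition state is central.

Do C3-C7 and C2-C9 change together or one after the other? C2-C9 is half changed at 38% of the stretch of the path in which the bonds change, and C3-C7 is half changed at 54% of that stretch. C2-C9 is further along than C3-C7 at the transition state. Seen whole, the path has a single stage.

We go back to the same two bonds, C3-C7 and C2-C9, further along the path: at 77% of the stretch of the path in which the bonds change the electronic energy at B3LYP-D3(BJ)/def2-SVP in the gas phase is 28.6 kcal/mol above the minimum at the reactant end of the path, with C3-C7 at 2.27 Å (bond order 0.18), C2-C9 at 2.55 Å (0.10).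

At 77% of that stretch the path is not yet at its end: the energy there lies 21.0 kcal/mol above the minimum at the product end of the path. For the whole step, the calculation gives a reaction energy in electronic energy between the minima at the two ends of the path at B3LYP-D3(BJ)/def2-SVP in the gas phase that comes to 7.6 kcal/mol.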